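`COC(=O)C[S@@:5](=O)[O:2][CH2:7][CH:8]=[CH2:9]>>COC(=O)C[S:5](=O)([CH2:9][CH:8]=[CH2:7])=[O:2]`

`COc1cccc([S@@:5](=O)[O:2][CH2:7][CH:8]=[CH2:9])c1>>COc1cccc([S:5](=O)([CH2:9][CH:8]=[CH2:7])=[O:2])c1`

Each of the two reactions drawn here, read from left to right, is a [2,3] rearrangement of an allyl sulfinate to an allyl sulfone.

Both reactions start from the same working part: an allyl sulfinate. Sulfur S5 carries one doubly bonded oxygen and one singly bonded oxygen, O2, and O2 carries the allyl chain. In that chain, C7 is the methylene on O2, C8 is the middle carbon, and C9 is the terminal methylene of the carbon-carbon double bond. In both reactions the C9-S5 bond forms and the C7-O2 bond breaks. C8-C7 rises to a double bond, C9-C8 drops to a single bond, and O2-S5 rises to a double bond. At the transition state, S5, O2, C7, C8 and C9 form a ring of five atoms. The one group that is changed sits directly on S5, an atom that gains a bond. In the (methoxycarbonyl)methyl member, S5 carries a methylene carbon attached to a methyl ester. In the 3-methoxyphenyl member, S5 is bonded directly to a benzene ring, with the methoxy group meta to sulfur. Each product is an allyl sulfone: S5 holds two doubly bonded oxygens, its own group and the allyl chain through C9, and C7 is now the terminal methylene of the double bond.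

Both members' barriers are counted from the reactant at its lowest located minimum; the barriers are given in electronic energy, in the gas phase; two barriers that lie 1.0 kcal/mol or less apart count as too close to call; one set of geometries, from B3LYP-D3(BJ)/def2-SVP, serves both levels.

At B3LYP-D3(BJ)/def2-SVP, the (methoxycarbonyl)methyl member has a barrier of 35.4 kcal/mol and the 3-methoxyphenyl member one of 33.6 kcal/mol; the 3-methoxyphenyl member's is the lower by 1.8 kcal/mol.

The (methoxycarbonyl)methyl member's barrier stands at 28.5 kcal/mol and the 3-methoxyphenyl member's at 27.8 kcal/mol at B3LYP-D3(BJ)/def2-TZVP; at 0.7 kcal/mol apart the two are too close to call.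

With the change of level the (methoxycarbonyl)methyl member's barrier moves by -6.9 kcal/mol and the 3-methoxyphenyl member's by -5.8 kcal/mol; the 3-methoxyphenyl member's barrier less the (methoxycarbonyl)methyl member's makes a gap of -1.8 kcal/mol before the change and of -0.7 kcal/mol after, a move of 1.1 kcal/mol.

Taking the counted pairs of the class together, 69 pairs of 54 reactions, barriers move by 6.5 kcal/mol in the median, gaps by 0.7 kcal/mol, each taken without its sign; in eight of ten pairs the gap moves by 1.1 kcal/mol at most; taken over the 43 pairs whose gap is called at B3LYP-D3(BJ)/def2-SVP: the same order at B3LYP-D3(BJ)/def2-TZVP in 33, the other order in none, too close to call in 10; the class's count takes in this pair too.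

For a further pair of this class, take the gap at B3LYP-D3(BJ)/def2-SVP as the estimate of the gap at B3LYP-D3(BJ)/def2-TZVP, usually to within 1.1 kcal/mol; the barriers themselves move at least twice as far: 6.5 kcal/mol in the median against 0.7 kcal/mol; the 1.1 kcal/mol comes from the spread of the gaps' moves and says nothing of the error of either level.

With 1.1 kcal/mol, the move of this pair's gap lies within the allowance of 1.1 kcal/mol; the order of the two is called at B3LYP-D3(BJ)/def2-SVP and too close to call at B3LYP-D3(BJ)/def2-TZVP.

How often such an estimate holds was counted on some computed cases of the class; for further cases it may hold less often.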